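`Fc1c(F)c(F)c([C:4]#[N+:6][CH-:5][C:8](C2CC2)=[O:1])c(F)c1F`

Notes to self on one saddle point and the many numbers that get called its barrier. Start with the reactant as drawn. C4 carries the pentafluorophenyl ring and is triple-bonded to N6, which has the formal plus charge. C5 has one hydrogen and the formal minus charge. C8 is the carbonyl carbon, double-bonded to O1, and it carries the cyclopropyl ring. The whole change as drawn is `Fc1c(F)c(F)c([C:4]#[N+:6][CH-:5][C:8](C2CC2)=[O:1])c(F)c1F>>Fc1c(F)c(F)c(-[c:4]2[o:1][c:8](C3CC3)[cH:5][n:6]2)c(F)c1F`. As drawn, from left to right, this step is a ring closure of a C-acyl nitrile ylide to an oxazole. The product is drawn with a five-membered ring. C4-O1 forms, C4-N6 drops to a double bond, C8-O1 drops to a single bond and C5-C8 rises to a double bond.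

How high is the barrier to this step? And what becomes of that number when the kind of energy, the level or the medium changes? Fix the convention now: unless something else is named, barriers are counted from the reactant at its lowest located minimum and given in electronic energy, in the gas phase, at ωB97M-V/def2-TZVP//B3LYP-D3(BJ)/def2-SVP. The calculation starts us off with a barrier of 1.8 kcal/mol above the reactant at its lowest located minimum, in electronic energy at ωB97M-V/def2-TZVP//B3LYP-D3(BJ)/def2-SVP in the gas phase.

Now the kinds of energy, one at a time. What does zero-point energy make of it? The saddle point stands at a barrier of 1.7 kcal/mol above the reactant at its lowest located minimum, in electronic energy with zero-point energy at ωB97M-V/def2-TZVP//B3LYP-D3(BJ)/def2-SVP in the gas phase. Enthalpy comes next, with a barrier of 1.1 kcal/mol above the reactant at its lowest located minimum, in enthalpy at ωB97M-V/def2-TZVP//B3LYP-D3(BJ)/def2-SVP in the gas phase. Then free energy, where the step has a barrier of 2.8 kcal/mol above the reactant at its lowest located minimum, in free energy (harmonic, 1 atm) at ωB97M-V/def2-TZVP//B3LYP-D3(BJ)/def2-SVP in the gas phase. Where does the Grimme treatment of the low modes put it? That treatment gives a barrier of 2.4 kcal/mol above the reactant at its lowest located minimum, in free energy (low modes after Grimme, 1 atm) at ωB97M-V/def2-TZVP//B3LYP-D3(BJ)/def2-SVP in the gas phase. The standard state of a free energy says at which fixed concentration each dissolved species is counted. On that footing the step has a barrier of 2.8 kcal/mol above the reactant at its lowest located minimum, in free energy (harmonic, 1 M) at ωB97M-V/def2-TZVP//B3LYP-D3(BJ)/def2-SVP in the gas phase, and also a barrier of 2.4 kcal/mol above the reactant at its lowest located minimum, in free energy (low modes after Grimme, 1 M) at ωB97M-V/def2-TZVP//B3LYP-D3(BJ)/def2-SVP in the gas phase.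

Next, the same geometries under other methods. Turning to the level of theory, level after level on the same structures (the saddle point and the minima on both sides, from B3LYP-D3(BJ)/def2-SVP), the barrier in electronic energy above the reactant at its lowest located minimum in the gas phase reads 2.2 kcal/mol at B3LYP-D3(BJ)/def2-SVP, 2.5 kcal/mol at B3LYP/6-31G(d), 1.6 kcal/mol at B3LYP-D3(BJ)/6-31G(d), 3.6 kcal/mol at M06-2X/def2-TZVP and 1.8 kcal/mol at ωB97M-V/def2-TZVP. What does each one do against the level of the geometry itself? Set against B3LYP-D3(BJ)/def2-SVP, B3LYP/6-31G(d)//B3LYP-D3(BJ)/def2-SVP moves the barrier, counted from the reactant at its lowest located minimum, by 0.3 kcal/mol: the two values count as about the same; both barriers are in electronic energy in the gas phase. Set against B3LYP-D3(BJ)/def2-SVP, B3LYP-D3(BJ)/6-31G(d)//B3LYP-D3(BJ)/def2-SVP moves the barrier, counted from the reactant at its lowest located minimum, by 0.6 kcal/mol: the two values count as about the same; both barriers are in electronic energy in the gas phase. Set against B3LYP-D3(BJ)/def2-SVP, M06-2X/def2-TZVP//B3LYP-D3(BJ)/def2-SVP raises the barrier, counted from the reactant at its lowest located minimum, by 1.4 kcal/mol; both barriers are in electronic energy in the gas phase.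

Solvent goes last, with two continuum models for each of two media. Going from the gas phase to a conductor-like polarizable continuum model of acetonitrile at B3LYP-D3(BJ)/def2-SVP, in electronic energy, raises the barrier, counted from the reactant at its lowest located minimum, by 1.3 kcal/mol. Going from the gas phase to the SMD (solvation model based on density) continuum model of acetonitrile at B3LYP-D3(BJ)/def2-SVP, in electronic energy, raises the barrier, counted from the reactant at its lowest located minimum, by 1.4 kcal/mol. Going from the gas phase to a conductor-like polarizable continuum model of toluene at B3LYP-D3(BJ)/def2-SVP, in electronic energy, moves the barrier, counted from the reactant at its lowest located minimum, by 0.7 kcal/mol: the two values count as about the same. Going from the gas phase to the SMD (solvation model based on density) continuum model of toluene at B3LYP-D3(BJ)/def2-SVP, in electronic energy, raises the barrier, counted from the reactant at its lowest located minimum, by 1.1 kcal/mol.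

And where does the step lead? The step has a reaction energy that comes to -44.7 kcal/mol between the minima at the two ends of the path, in electronic energy at ωB97M-V/def2-TZVP//B3LYP-D3(BJ)/def2-SVP in the gas phase. The same path has a reaction energy that comes to -37.0 kcal/mol between the minima at the two ends of the path, in electronic energy at B3LYP-D3(BJ)/def2-SVP in the gas phase.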